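How high is the barrier to turning this amide about its central bond? The answer begins with the drawing.

`O=[S:6](c1ccc(Oc2ccc(OC(F)(F)F)cc2)cc1)(=[O:1])[C@@:3]1([C:5](=[O:2])[NH:7][c:8]2c([OH:10])ccc[cH:4]2)CCC2(CCNCC2)C1`

The moving part is C5-N7. Carbonyl carbon C5 carries O2 and stands on ring carbon C3, a member of a cyclopentane ring that shares a spiro carbon with a piperidine ring. C3 also holds sulfonyl sulfur S6, whose oxygens include O1 and whose aryl ring leads through an ether oxygen to another ring bearing a trifluoromethoxy group. Nitrogen N7 carries H7 and ring carbon C8 of a phenol, whose hydroxyl O10 stands on the ring carbon beside C8, with C4 on the opposite flank of C8. The step is a turn around the bond from carbon to nitrogen in an N-aryl amide.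

The drawing is the same at both ends and leaves much open. On which side of O2 do C8 and H7 lie at each end of the step? Does H7 keep company with O1 or with O10 as it travels? Does N7 stay in the plane of its substituents at the top? Does the bond C5-N7 stretch there, and does C5-O2 respond? Do the neighbouring bonds N7-C8 and C5-C3 stay still, or do the phenol ring and the sulfonyl group go along? How far apart in energy do the ends lie?

Energies and geometries rest on OrbMol v2 (a neural network potential). Its path gives the shape at each point. C8 and H7 trade places: C8 is on the side of O2 at the outset, H7 at the finish. The torsion angle O2-C5-N7-H7 is about 175° at the outset, 61° at the top and about 5° at the finish; the torsion O2-C5-N7-C8 reads -79° at the top, against about 5° at the outset and about -155° at the finish. At the top C8 and H7 straddle the carbonyl plane and lean toward O2. C5-N7 passes from 1.36 Å through 1.43 Å at the top to 1.37 Å, while C5-O2 passes from 1.22 Å through 1.20 Å at the top to 1.22 Å. The total of the bond angles around N7 goes from 359° at the outset to about 350° at the top and to 357° at the finish. OrbMol v2 was trained to match ωB97M-V with def2-TZVPD. At the outset the distance H7···O1 is 2.1 Å, at the top 2.8 Å, at the finish 4.2 Å. At the top the distance H7···O10 measures 2.3 Å; it is 2.2 Å at the outset and 3.0 Å at the finish. N7-C8 turns as well on the way: the tilt about N7-C8, counted from flat, reads about 10° at the top, against about 0° at the outset and about 60° at the finish. C5-C3 turns as well on the way: the torsion O2-C5-C3-S6 moves from about -115° at the outset to -83° at the top and to about -50° at the finish.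

The energies remain. The measure is gas-phase electronic energy, from the first minimum. On that scale the path crosses a barrier of 20.6 kcal/mol. The barrier belongs to one starting conformer. The second minimum sits 16.7 kcal/mol above the first, with a return barrier of 3.9 kcal/mol. Just one of the two ways over the top was followed.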